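`[Rh+2:1]<-1<-2<-3<-4(<-[n:3]5c(-c6[cH:4]cccc6)c6cc(c(C)c(C#N)c6nc5)C)([O:5]C(C)=[O:6])<-[cH]5[cH]1[cH]2[cH]3[cH-]54>>[Rh+2:1]<-1<-2<-3<-4<-5([c:4]6ccccc6-c6c7c(nc[n:3]56)c(C#N)c(c(C)c7)C)(<-[O:5]=C(C)[OH:6])<-[cH]5[cH]1[cH]2[cH]3[cH-]54` This is a phenylquinazoline complex of rhodium. Start at the nitrile on the benzo ring of the quinazoline, a ring that also carries methyl groups on the two neighbouring positions along its edge. Cross the fused bond into the ring with the nitrogens. One of them, away from the metal, stays bare, while the carbon at the far side of the junction carries the phenyl group. On that phenyl, the ortho carbon C4 holds H4. Beside the phenyl-bearing carbon sits N3, and N3 lends electrons to Rh1, where the walk ends. At the start Rh1 holds cyclopentadienyl and acetate. The acetate sits on the metal through O5, and its other oxygen, O6, stands free. The step is a carbon-hydrogen cleavage at rhodium in which a bound carboxylate takes the hydrogen. By the drawing, Rh1-C4 and H4-O6 form, and C4-H4 breaks. OrbMol v2 (a neural network potential) supplied the structures and energies.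

The drawing leaves the shape open. How does C4 stand toward the metal before the step begins? At the start C4 is within reach of Rh1, a contact that is not drawn. In the starting form Rh1-C4 is 2.53 Å, at the top of the barrier 2.20 Å, in the final form 2.02 Å. How far along its journey is H4 at the saddle? In the starting form C4-H4 is 1.09 Å, at the top of the barrier 1.30 Å, and at the top of the barrier H4-O6 is 1.36 Å, in the final form 0.98 Å. Does H4 travel in a straight line between carbon and oxygen? The angle C4-H4-O6 measures 166° at the top of the barrier. Does the acetate keep its hold on the metal while it accepts H4? Rh1-O5 goes from 2.02 Å in the starting form to 2.06 Å at the top of the barrier and to 2.14 Å in the final form. What angles does the metal hold around C4? At the top of the barrier the angle O5-Rh1-C4 comes to 101°, and the angle N3-Rh1-C4 goes from 77° at the top of the barrier to 78° in the final form. The final drawing has both C4 and N3 on Rh1, completing a metallacycle through the phenyl and quinazoline carbons, with acetic acid attached through O5 and the former H4 on O6.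

OrbMol v2 was fitted to ωB97M-V/def2-TZVPD; a small network taught at that level on like steps corrected the electronic energies. The system holds a single positive charge, and no counterion was included. Gas-phase electronic energy is meant, counted from the starting minimum. The path crosses a saddle point 5.5 kcal/mol above the start. One starting conformer lies behind the barrier. The step ends 12.5 kcal/mol below its start, and the final form faces a return barrier of 18.0 kcal/mol. Electronic energies hold no zero-point energy, and a hydrogen moves in this step. Opening the carboxylate chelate comes before this step and is not in the barrier. Only this step of the cycle was calculated.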